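We begin with nothing but the drawing on the board: `c1ccc(/[CH:3]=[CH:4]\[O:1][CH2:8][C:6]#[CH:7])nc1>>c1ccc([C@H:3]([CH:7]=[C:6]=[CH2:8])[CH:4]=[O:1])nc1`. The step drawn here, read from left to right, is a propargyl Claisen-type [3,3]-sigmatropic rearrangement to an allene.

The forecaster pictured O1, C4, C3, C7, C6 and C8 drawn into one cyclic array of six atoms. It reasoned that the old O1-C8 bond and the new C3-C7 bond would both be partly present at the saddle point.

Let us take our time and read the drawing with a marker in hand. O1 sits between C4 and C8. C3 and C4 share a double bond, C6 and C7 share a triple bond, and C8 links the oxygen to C6. The pyridine ring sits on C3, and the ring nitrogen stands next to the ring carbon that carries C3. Now we trace the ring: from O1 to C4, on to C3, then along the new link to C7, on to C6 and C8, and home to O1. In the drawn product C3-C7 forms and O1-C8 breaks. C4-O1 rises to a double bond, and C8-C6 rises to a double bond. C3-C4 drops to a single bond, and C6-C7 goes from a triple to a double bond. C3 ends up bonded to the pyridine ring, C4, C7 and one hydrogen.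

The forecaster reasoned that the ring on C3 should stabilise partial radical or cationic character there. That should lower the barrier somewhat. The forecaster expected the bending of the linear carbon C7 to make the step more demanding. That same bending should keep the forming C3-C7 bond long at the saddle point, and the breaking O1-C8 bond should be stretched there as well. The forecaster concluded with a figure for the barrier and a distance for each of these two bonds. It judged that both bonds would be about equally far along, so the transition state should be central.

Now we turn to the calculation. Before any height goes on the board, the level is ωB97M-V/def2-TZVP//B3LYP-D3(BJ)/def2-SVP in the gas phase and the energies are given in electronic energy, unless something else is named; a barrier is counted from the reactant at its lowest located minimum. How high is the saddle point? In the calculation, on the geometries optimised at B3LYP-D3(BJ)/def2-SVP, the saddle point's and those of the minima on both sides, the barrier in electronic energy above the reactant at its lowest located minimum in the gas phase comes to 26.8 kcal/mol at B3LYP-D3(BJ)/def2-SVP, 28.9 kcal/mol at B3LYP/6-31G(d), 32.1 kcal/mol at M06-2X/6-31G(d), 29.4 kcal/mol at PBE0-D3(BJ)/def2-SVP and 31.9 kcal/mol at ωB97M-V/def2-TZVP. The blind forecast of 31.0 kcal/mol for the barrier in electronic energy above the reactant at its lowest located minimum at ωB97M-V/def2-TZVP//B3LYP-D3(BJ)/def2-SVP in the gas phase was 0.9 kcal/mol too low, which counts as a hit.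

Across the whole step we write down a reaction energy in electronic energy between the separate, relaxed molecules of the two sides at ωB97M-V/def2-TZVP//B3LYP-D3(BJ)/def2-SVP in the gas phase that comes to -20.4 kcal/mol.

Now the path and its saddle point. The path runs in one stage.

We take the breaking bond next. It starts from an O1-C8 distance of 1.42 Å at the reactant end of the path. The saddle point has an O1-C8 distance of 1.90 Å at the transition state. The forecast of 1.98 Å for O1-C8 was 0.08 Å too long, which counts as a hit.

The new bond comes next. It finishes with a C3-C7 distance of 1.52 Å at the product end of the path. On the saddle point we read a C3-C7 distance of 2.33 Å at the transition state. The forecast of 2.28 Å for C3-C7 was 0.05 Å too short, which counts as a hit.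

We want bond orders and charges as well, and by bond order is meant the Wiberg bond order in the IAO basis, by charge the IAO charge, at B3LYP-D3(BJ)/def2-SVP. The saddle point has C3-C7 with a bond order of 0.26 at the transition state and O1-C8 with a bond order of 0.45. Around the ring we find C4-O1 with a bond order of 1.38 and C8-C6 with a bond order of 1.39. Beside them stand C3-C4 with a bond order of 1.46 and C6-C7 with a bond order of 2.48.

O1 and C8 are the two ends of the bond that breaks, so we write their charges next. For the oxygen we have O1 with a charge of -0.32 e at the reactant end of the path and O1 with a charge of -0.41 e at the transition state. For the carbon we have C8 with a charge of -0.05 e at the reactant end of the path and C8 with a charge of -0.13 e at the transition state.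

How far along is each bond? C3-C7 stands at 26% of its change in bond order, and O1-C8 stands at 52% of its change in bond order. On average the two forming and breaking bonds stand at 39% of their change in bond order. At the transition state, C3-C7 is less advanced than O1-C8. The forecaster expected the two bonds to be about equally far along, but they are further out of step than that. That leaves the position of the saddle point on the path: the blind forecast that the transition state would be central does not hold: the transition state is early.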